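The two reactions as drawn are `FC(F)(F)[C:5]([CH:6]=[C:4]=[O:8])=[O:3].CS[C:10]#[CH:7]>>CS[c:10]1[o:3][c:5](C(F)(F)F)[cH:6][c:4](=[O:8])[cH:7]1` and `C[C:5](=[O:3])[CH:6]=[C:4]=[O:8].CS[C:10]#[CH:7]>>CS[c:10]1[o:3][c:5](C)[cH:6][c:4](=[O:8])[cH:7]1`. The two reactions drawn here belong to one class: read from left to right, each is a [4+2] cycloaddition of an alpha-oxoketene with an alkyne to a 4H-pyran-4-one.

Common to the trifluoromethyl member and the methyl member is the alkyne, whose terminal carbon C7 carries hydrogen and whose C10 carries a sulfur atom bearing a methyl group. Common as well is the skeleton of the other partner: a ketene unit in which C4 is doubly bonded to both O8 and C6, with C6 singly bonded to the ketone carbon C5, which holds O3 by a double bond. Two bonds form in each reaction: O3-C10, from the ketone oxygen to the sulfur-bearing alkyne carbon, and C4-C7, from the ketene carbon to the terminal alkyne carbon. No connection between atoms is lost. Within the new ring, C5-C6 rises to a double bond, O3-C5 drops to a single bond and C6-C4 drops to a single bond. C10-C7, a triple bond in the alkyne, is a double bond in the product. The one group that differs stands on C5: a trifluoromethyl group in the trifluoromethyl member, a methyl group in the methyl member. C5 is the end of no new bond; it is the direct neighbour of O3, which is. Each product is a six-membered ring with one oxygen atom, carrying the sulfur substituent and the varied group on the two carbons flanking that oxygen, and a carbonyl group on the carbon opposite it.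

The two barriers have the same kind of zero: the separated molecules; which barrier is the lower is said only for gaps over 1.0 kcal/mol; the kind of energy and the level stay the same throughout: electronic energy, at B3LYP-D3(BJ)/def2-SVP; the energies in both media rest on the geometries optimised in the gas phase. The barriers in the gas phase are 2.1 kcal/mol for the trifluoromethyl member and 5.4 kcal/mol for the methyl member, a gap of 3.3 kcal/mol with the trifluoromethyl member as the lower. In a conductor-like polarizable continuum model of acetonitrile one finds a barrier of 4.5 kcal/mol for the trifluoromethyl member and of 8.1 kcal/mol for the methyl member; between the two lies a gap of 3.6 kcal/mol, the trifluoromethyl member being the lower. From the gas phase to the conductor-like model of acetonitrile the trifluoromethyl member's barrier moves by +2.4 kcal/mol and the methyl member's by +2.7 kcal/mol; the gap between the two, counted as the methyl member's barrier less the trifluoromethyl member's, changes from +3.3 kcal/mol to +3.6 kcal/mol, by 0.3 kcal/mol. For the 299 pairs counted in this class, which 216 reactions make up, by size, the median move is 2.6 kcal/mol for a barrier and 0.4 kcal/mol for a gap, and eight gaps of ten move by 0.7 kcal/mol or less; 196 of the pairs have a gap that is called in the gas phase: in the conductor-like model of acetonitrile the order is kept in 170 of these, turned round in 2 and too close to call in 24; this pair is among those counted. As for a further pair of this class, what the gap is in the gas phase serves as the estimate in the conductor-like model of acetonitrile, and eight of ten stay within 0.7 kcal/mol of that; the barriers themselves move at least twice as far: 2.6 kcal/mol in the median against 0.4 kcal/mol; how true the continuum model is lies outside these numbers. With 0.3 kcal/mol, the move of this pair's gap lies within the allowance of 0.7 kcal/mol; the order of the two holds, with the trifluoromethyl member the lower in the gas phase as in the conductor-like model of acetonitrile.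

How often such an estimate holds was counted on some computed cases of the class; for further cases it may hold less often.

Outside that comparison, on the same geometries, the more reliable ωB97M-V/def2-TZVP gives gas-phase barriers of 9.8 kcal/mol for the trifluoromethyl member and 13.7 kcal/mol for the methyl member.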